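A forecaster looking at this case had the two structures, the list of bonds that change, the method and the medium in question. It had no number from the calculation, so every energy and every distance had to be reasoned from the drawings alone. Drawn with its labels, the step is `C#[C:7][CH2:1][NH:9]/[CH:6]=[C:5](\N)O>>C#[C:7][C@@:5](N)(O)/[CH:6]=[NH+:9]/[CH2-:1]`.

On the left, C1 is a methylene carbon joined to N9 and to C7 of the ethynyl group. N9 is joined to C6, and C6 is doubly bonded to C5, which carries an amino group and a hydroxyl group. On the right, the ethynyl group stands on C5, and C5 still carries its amino and hydroxyl groups. N9 now has a formal positive charge and a double bond to C6, while C1 has a formal negative charge and keeps its two hydrogens. C5-C7 forms and C1-C7 breaks. C5-C6 drops to a single bond and N9-C6 rises to a double bond. The ethynyl group thus travels from one end of the chain C1, N9, C6, C5 to the other.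

The forecaster mistakenly reasoned that C1 would end as a bare carbanion, stripped of its only stabilizing substituent, when in fact C1 stays bonded to the iminium nitrogen N9 and is stabilized as one end of an azomethine ylide. On that mistaken premise, it judged that such a carbanion would be an extremely poor leaving partner in the cleavage of a carbon-carbon bond. The forecaster thought that the hydroxyl and amino groups on C5 would leave that cost in place. It also expected a neutral, conjugated reactant to give a charge-separated product, so the step should be strongly uphill. The forecaster concluded that the barrier would lie above anything a thermal process would allow. It reasoned that the transition state should resemble the product, with the old bond largely broken and the new bond only partially made. It therefore expected a late transition state. The forecaster thought that an alkynyl carbon would tolerate a bridging, partly bonded arrangement. It argued that both contacts would keep partial character as that carbon passed between the two termini. The forecaster pictured C1-C7 stretched well past a normal single bond, with C5-C7 still somewhat longer than that.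

The calculation locates a saddle point with a single imaginary frequency of 512i cm-1, and along the path the bonds change in one stage. For the energies, unless something else is named, an energy here is an electronic energy at M06-2X/def2-TZVP on geometries from B3LYP-D3(BJ)/def2-SVP in the gas phase, and a barrier is counted from the minimum at the reactant end of the path. The step as a whole carries a reaction energy of 32.6 kcal/mol in electronic energy between the minima at the two ends of the path at M06-2X/def2-TZVP//B3LYP-D3(BJ)/def2-SVP in the gas phase. The climb to the saddle point comes out as a 79.9 kcal/mol barrier in electronic energy above the minimum at the reactant end of the path at M06-2X/def2-TZVP//B3LYP-D3(BJ)/def2-SVP in the gas phase. The blind forecast of 72.0 kcal/mol for the barrier in electronic energy above the minimum at the reactant end of the path at M06-2X/def2-TZVP//B3LYP-D3(BJ)/def2-SVP in the gas phase was 7.9 kcal/mol too low.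

The geometry of the two carbon-carbon contacts comes next. The bond that breaks appears as C1-C7 at 1.48 Å at the reactant end of the path, and the optimised saddle point then has C1-C7 at 2.15 Å at the transition state. As to that contact, the forecast of 2.15 Å for C1-C7 was exactly right, which counts as a hit. For the bond that forms, the computed structures have C5-C7 at 1.48 Å at the product end of the path and C5-C7 at 1.71 Å at the transition state. The forecast of 2.25 Å for C5-C7 was 0.54 Å too long. Side by side, C5-C7 at the transition state, 1.71 Å, is shorter than C1-C7, 2.15 Å.

Distances alone leave the electronic side of the step open, and here the charges are IAO charges and the bond orders are of Wiberg's kind, in the IAO basis, at B3LYP-D3(BJ)/def2-SVP. The two contacts carry a bond order of 0.73 for C5-C7 at the transition state and a bond order of 0.38 for C1-C7. Along the chain, the calculation has a bond order of 1.37 for C1-N9, a bond order of 1.12 for C5-C6 and a bond order of 1.17 for N9-C6. The migrating carbon appears as C7 with a charge of -0.04 e at the reactant end of the path and as C7 with a charge of -0.14 e at the transition state. Its new partner appears as C5 with a charge of 0.30 e at the reactant end of the path and as C5 with a charge of 0.34 e at the transition state.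

The motion across the saddle point divides between the two contacts: C1-C7 makes up 78% of the stretching of the two forming and breaking bonds in the imaginary mode, and C5-C7 makes up 22% of the stretching of the two forming and breaking bonds in the imaginary mode. In terms of bond order, C5-C7 has covered 74% of the way to its product bond order at the transition state, and C1-C7 has covered 64% of the way to its product bond order. The two forming and breaking bonds have made 69% of their change in bond order on average. On the position of the saddle point along the path, the blind forecast that the transition state would be late holds: the transition state is late.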